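Take `[CH:8]#[N+:9][CH2-:2].C[C:1](C)=[CH2:5]>>C[C:1]1(C)[CH2:2][N:9]=[CH:8][CH2:5]1`: the bonds to make are C8-C5 and C2-C1, and C5-C1 drops to a single bond, with no bond breaking outright.

I look at the partners one at a time. `[CH:8]#[N+:9][CH2-:2]` is an open chain of three heavy atoms: C8 carries one hydrogen and a triple bond to N9, N9 carries the formal plus charge, and C2 is a methylene carbon with the formal minus charge. N9-C2 is drawn as a single bond on both sides of the arrow. `C[C:1](C)=[CH2:5]` is a plain alkene: C1 carries two methyl groups, C5 is the bare methylene end, and the two share the double bond. This partner has no nitrogen and no formal charge.

Now put them side by side. The chain has a carbon at each end, C8 and C2, and the alkene offers two carbons, C1 and C5, so each end of the chain can take one alkene carbon and a ring closes. Three atoms from the chain and two from the alkene make a five-membered ring. `C[C:1]1(C)[CH2:2][N:9]=[CH:8][CH2:5]1` shows which way round the pieces go: C2 is joined to C1, the carbon with the two methyl groups, and C8 is joined to the methylene end C5. C1 ends up with four carbon neighbours, and C8 keeps its hydrogen. The ring holds one double bond, from N9 to C8, and no formal charge remains. Every atom of both partners ends up in the ring product, so there is no by-product to clear away.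

How high is the saddle point between the complex of the two partners and this ring?

Each number in a solvent rests on single points at the gas-phase geometries, in electronic energy at B3LYP-D3(BJ)/def2-SVP, and is set against the gas phase; the barrier is counted from the complex of the two partners; up to 0.5 kcal/mol counts as about the same. The calculation gives this step a barrier of 12.6 kcal/mol in the gas phase. Acetonitrile raises the barrier by 1.6 kcal/mol in the conductor-like model and raises it by 1.4 kcal/mol in SMD. Toluene raises the barrier by 0.9 kcal/mol in the conductor-like model and raises it by 0.6 kcal/mol in SMD. Acetonitrile leaves the barrier 0.7 kcal/mol above where toluene leaves it, both in the conductor-like model. Charges are IAO charges. The labelled atoms are C8, N9 and C2 of the three-atom chain and C1 and C5 of the alkene; C8-C5 and C2-C1 form at them, and C5-C1 drops to a single bond. Signs aside, the labelled atoms bear 0.22 e less charge at the transition state than at the reactant end of the path. In every 100 steps computed alike whose labelled atoms bear over 0.10 e less charge, signs aside, at the transition state, acetonitrile in the conductor-like model lowers the barrier in 31, raises it in 32 and leaves it about the same in 37: this step belongs to the 32 with the higher barrier; in SMD acetonitrile raises this step's barrier.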